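Step for the notes: `COC(=O)[CH:3]=[N+:9]=[N-:1].Fc1ccccc1C[C:7]#[CH:5]>>COC(=O)[C@@H:3]1[N:9]=[N:1][C:7](Cc2ccccc2F)=[CH:5]1`.

On seeing these structures the forecaster judged the alkyne essentially unactivated. It reasoned that the missing activation should show in the barrier.

The step drawn here, read from left to right, is a 1,3-dipolar cycloaddition of a diazo compound to an alkyne.

Partner A is `COC(=O)[CH:3]=[N+:9]=[N-:1]`, which bears N1, C3 and N9, and partner B is `[CH:5]#[C:7]Cc1ccccc1F`, which bears C5 and C7.

Reading the drawing slowly. C3 carries the ester group and one hydrogen, and it is double-bonded to N9. N9 bears the formal plus charge and is double-bonded to the terminal N1, which bears the formal minus charge. On the other molecule C5 is the terminal alkyne carbon with its hydrogen, and C7 is the internal alkyne carbon, carrying a methylene that leads to the fluorinated ring. Two bonds form, C3-C5 and N1-C7. The product ring has five atoms: C3, N9, N1, C7 and C5. As drawn, C3-N9 drops to a single bond and C5-C7 goes from triple to double. N9-N1 is drawn double on both sides. The ester group and the fluorinated ring are drawn the same on both sides, and both stay outside the new ring.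

Now the rest of the forecast. The forecaster expected the barrier above the complex to carry the entropic cost of organising two partners into a cyclic array. The forecaster reasoned that terminal C5 would be the better nucleophilic end toward the diazo carbon C3, which it mistook for the electrophilic end of the dipole, though in a diazo compound the carbon is the nucleophilic end. It expected C3-C5 to be the shorter of the two forming bonds at the transition state, and it thought N1-C7 would reach in later. The forecaster judged the reaction strongly exergonic, with two new sigma bonds taking the place of two pi bonds. It expected an early transition state from that, with both forming bonds still long.

Over to the calculation, with the convention noted once: unless something else is named, an energy here is a free energy (harmonic, 1 atm) at PBE0-D3(BJ)/def2-TZVP on geometries from B3LYP-D3(BJ)/def2-SVP in the gas phase and a barrier is counted from the complex of the two partners. The path has a single stage. The transition state has the reacting atoms in a ring of five, and it is s-trans: the non-reacting carbonyl group on C3 has its oxygen on the side of its bond to C3 away from the double bond C3-N9.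

What does the medium do to the barrier? At B3LYP-D3(BJ)/def2-SVP, in electronic energy, the SMD (solvation model based on density) continuum model of acetonitrile in place of the gas phase moves the barrier, counted from the complex of the two partners, by 0.3 kcal/mol: the two values count as about the same. The second solvent check: at B3LYP-D3(BJ)/def2-SVP, in electronic energy, the SMD (solvation model based on density) continuum model of toluene in place of the gas phase moves the barrier, counted from the complex of the two partners, by 0.4 kcal/mol: the two values count as about the same.

How high is the saddle point, then? On the geometries optimised at B3LYP-D3(BJ)/def2-SVP, the saddle point's and those of the minima on both sides, the barrier in free energy (harmonic, 1 atm) above the complex of the two partners in the gas phase comes to 25.3 kcal/mol at B3LYP-D3(BJ)/def2-SVP, 24.1 kcal/mol at PBE0-D3(BJ)/def2-SVP, 28.7 kcal/mol at ωB97X-D/def2-SVP, 30.6 kcal/mol at ωB97X-D/def2-TZVP and 25.2 kcal/mol at PBE0-D3(BJ)/def2-TZVP. The blind forecast of 26.0 kcal/mol for the barrier in free energy (harmonic, 1 atm) above the complex of the two partners at PBE0-D3(BJ)/def2-TZVP//B3LYP-D3(BJ)/def2-SVP in the gas phase lies 0.8 kcal/mol over the calculated value and counts as a hit.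

Across the whole step the calculation has a reaction energy of -40.8 kcal/mol at PBE0-D3(BJ)/def2-TZVP//B3LYP-D3(BJ)/def2-SVP in the gas phase, in free energy (harmonic, 1 atm), between the minima at the two ends of the path.

Next, how far apart are the reacting ends at the saddle point? The optimised structure has a C3-C5 distance of 2.20 Å at the transition state. The forecast of 2.25 Å for C3-C5 is 0.05 Å longer than the calculated value and counts as a hit. The second forming bond stands with an N1-C7 distance of 2.26 Å. The forecast of 2.50 Å for N1-C7 is 0.24 Å longer than the calculated value. For scale, the same two bonds end up with a C3-C5 distance of 1.49 Å at the product end of the path and an N1-C7 distance of 1.43 Å.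

A note on the frontier orbitals of the two partners, worth keeping: the gap from the HOMO of partner B to the LUMO of partner A at B3LYP-D3(BJ)/def2-SVP, 4.8 eV, is smaller than the gap from the HOMO of partner A to the LUMO of partner B at B3LYP-D3(BJ)/def2-SVP, 6.2 eV.

Now the electron count. The charges are IAO charges and the bond orders are of Wiberg's kind, in the IAO basis, at B3LYP-D3(BJ)/def2-SVP. At the saddle point, partner A has given up 0.03 e of charge at the transition state, and partner B has taken up 0.03 e of charge at the transition state.

What about the bonds already present in the partners? The structure there has a bond order of 1.25 for C3-N9 at the transition state, a bond order of 2.52 for C5-C7 and a bond order of 2.28 for N9-N1.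

Then the two new bonds. The bond order of C3-C5 at the transition state, 0.32, and that of N1-C7, 0.28, are about the same.

How far has each one come? Here C3-C5 has made 31% of its change in bond order at the transition state, and N1-C7 has made 26% of its change in bond order. On average the two forming bonds stand at 29% of their change in bond order.

The blind forecast that the transition state would be early holds: the transition state is early.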